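`C/[N:3]=[N+:5](\C)[N-:8]C(=O)C(F)(F)F.CO[C:4](C)=[CH2:2]>>CO[C@@:4]1(C)[N:8](C(=O)C(F)(F)F)[N:5](C)[N:3](C)[CH2:2]1`

`C/[N:3]=[N+:5](\C)[N-:8]C(=O)C(F)(F)F.C[C:4](CC#N)=[CH2:2]>>C[N:3]1[N:5](C)[N:8](C(=O)C(F)(F)F)[C@@:4](C)(CC#N)[CH2:2]1`

The pair shown is made of two reactions of a single class: from left to right as drawn, a 1,3-dipolar cycloaddition of an azimine to an alkene each time.

A single group separates these two reactions: where the methoxy member has a methoxy group on C4, the cyanomethyl member has a cyanomethyl group. On the left-hand side of each reaction stand two molecules. One is the same azimine in both, a chain of three nitrogens, N3, N5 and N8, with a methyl group on N3 and on N5 and a trifluoroacetyl group on N8. It has a double bond between N3 and N5, a formal plus charge on N5 and a formal minus charge on N8. The other molecule is an alkene: a methylene end, C2, double-bonded to C4, which carries a methyl group and the varied group. On the right-hand side stands one molecule, a five-membered ring of C2, C4, N8, N5 and N3, with no formal charges.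

The right-hand side has two bonds that the left-hand side lacks: N3-C2 and N8-C4. N3-N5 drops to a single bond, and so does C2-C4.

The changed group sits directly on C4 on both sides, on an atom whose bonds change. In the methoxy member its oxygen is attached to C4. In the cyanomethyl member a methylene carbon is attached to C4, and the cyano group stands on that carbon. On the right-hand side C4 is a ring carbon bonded to N8 and C2.

Only the kind of energy changes; level and medium stay B3LYP-D3(BJ)/def2-SVP and the gas phase; a reaction energy is, for both members, the difference between the separate, relaxed molecules of the two sides, left-hand side subtracted from right-hand side; structures are not part of the comparison: reactants and products are those of B3LYP-D3(BJ)/def2-SVP, and so are the harmonic frequencies; lower means further towards the negative; at 1.0 kcal/mol or less apart, two reaction energies are too close to call; the conditions behind a free energy are an ideal gas at 1 atm for each molecule, and 298.15 K; a product that is one molecule has less free motion than the two reactants had, and only the free energy counts that loss of entropy.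

The methoxy member's reaction energy in electronic energy amounts to -43.1 kcal/mol, the cyanomethyl member's to -46.5 kcal/mol: the cyanomethyl member is lower in reaction energy by 3.4 kcal/mol.

In free energy, -23.1 kcal/mol is computed as the reaction energy of the methoxy member, -26.1 kcal/mol as that of the cyanomethyl member: the cyanomethyl member is lower in reaction energy by 3.0 kcal/mol.

The difference, the cyanomethyl member's reaction energy less the methoxy member's, is itself a reaction energy: that of a formal exchange, the cyanomethyl member's reaction run forwards and the methoxy member's run backwards.

Between electronic energy and free energy the shifts in reaction energy are +20.0 kcal/mol for the methoxy member, +20.4 kcal/mol for the cyanomethyl member: the difference goes from -3.4 kcal/mol to -3.0 kcal/mol, a change of 0.4 kcal/mol.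

For this class the count runs over 289 pairs, which draw on 214 reactions: signs aside, the median is 19.2 kcal/mol for a reaction energy's shift and 0.6 kcal/mol for a difference's change, and 1.0 kcal/mol bounds the change in eight pairs out of ten; a lower member is named in electronic energy in 224 pairs; in free energy that member stays lower in 208, gives way in none, and the call is too close in 16; that count includes this pair.

For a pair of the class that was not counted, estimate the difference in free energy by the one in electronic energy; eight times out of ten the two lie within 1.0 kcal/mol; of the 224 ranked pairs the ranking survives in 208; the 0.6 kcal/mol of a difference compares with 19.2 kcal/mol for a reaction energy on its own: at least double; what is measured is the change of the kind of energy, not the error of the harmonic treatment.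

This pair: a change of 0.4 kcal/mol in the difference, within the 1.0 kcal/mol that covers eight pairs in ten; the cyanomethyl member stays the lower member, in electronic energy and in free energy.

How often such an estimate holds was counted on some computed cases of the class; for further cases it may hold less often.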